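Let us put the two structures side by side on the board, `C=[C:6]([C:9](C)=O)/[C:5](C)=[N:8]/C` on the left and `C=[C:6]=[C:5](C)[N:8](C)[C:9](C)=O` on the right, and begin where the forecaster began. The forecaster thought at once of an acetyl group walking from carbon to nitrogen within one molecule. We can read the bookkeeping off the drawing ourselves. C9 is the carbonyl carbon of the acetyl group. The C9-C6 bond breaks. The C9-N8 bond forms. C5-N8 drops to a single bond, and C5-C6 rises to a double bond. C6 already carries a double bond to the terminal methylene group, so in the product it stands between two double bonds. C9, C6, C5 and N8 are the reacting atoms, and at the transition state they make a ring of four atoms.

Now the reasoning toward the numbers. The forecaster reasoned that an acyl carbon could take up the nitrogen lone pair while its link to C6 was still partly there. It thought that this would make the migration cheaper than that of a plain alkyl group. Against that, the forecaster argued that a four-membered arrangement would be costly. It reasoned also that the bond to be broken was a strong one between two trigonal carbons, and that a neutral imine nitrogen would be a weak nucleophile. From these the forecaster concluded that the climb should be a hard one, and it put a figure on it.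

On the position of the transition state, the forecaster judged that the amide won should roughly balance the allene made. With the two ends so balanced, the forecaster expected a transition state in the middle of the path.

On the geometry, the forecaster expected the breaking carbon-carbon bond to be stretched beyond its normal length. The forming carbon-nitrogen contact should, in the forecaster's view, be somewhat longer still. It reasoned that the lone pair would approach the carbonyl carbon from a distance while the acyl group pivots.

So much for the view from the structures alone. We turn to the calculation, geometry first. The starting minimum has C9-C6 at 1.52 Å at the reactant end of the path. The saddle point shows lengths of 1.55 Å for C9-N8 and 1.98 Å for C9-C6 at the transition state, and it carries a single imaginary frequency of 442i cm-1. Within that mode, C9-C6 makes up 89% of the stretching of the two forming and breaking bonds in the imaginary mode. At the far end the calculation gives C9-N8 at 1.39 Å at the product end of the path.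

How far have the bonds changed at the saddle point? A word on conventions here: bond orders are Wiberg bond orders in the IAO basis and charges are IAO charges, at B3LYP-D3(BJ)/def2-SVP. The calculation gives a C9-N8 bond order of 0.78 at the transition state and a C9-C6 bond order of 0.45. The backbone shows a C5-C6 bond order of 1.30 and a C5-N8 bond order of 1.46. For the two bonds to C9, on average the two forming and breaking bonds stand at 60% of their change in bond order. As for the shape of the path, along the path the bonds change in one stage.

What do the charges do on the way? Nitrogen begins with -0.28 e on N8 at the reactant end of the path and C6 with -0.05 e on C6. The saddle point has -0.10 e on N8 at the transition state and -0.16 e on C6.

Now we need energies, and again a convention comes in: the level is ωB97M-V/def2-TZVP//B3LYP-D3(BJ)/def2-SVP in the gas phase and the energies are given in electronic energy, unless something else is named; a barrier is counted from the minimum at the reactant end of the path. For the climb the calculation gives a 45.7 kcal/mol barrier in electronic energy above the minimum at the reactant end of the path at ωB97M-V/def2-TZVP//B3LYP-D3(BJ)/def2-SVP in the gas phase. From end to end it gives a reaction energy of 5.1 kcal/mol in electronic energy between the minima at the two ends of the path at ωB97M-V/def2-TZVP//B3LYP-D3(BJ)/def2-SVP in the gas phase. At this level the step is more uphill than the rough balance that the forecaster expected.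

With that on the board we go down the items one at a time. On the barrier: the blind forecast of 34.0 kcal/mol for the barrier in electronic energy above the minimum at the reactant end of the path at ωB97M-V/def2-TZVP//B3LYP-D3(BJ)/def2-SVP in the gas phase came out 11.7 kcal/mol too low. On the place of the saddle point along the path: the blind forecast that the transition state would be central does not hold: this is a late transition state. On the forming bond: the blind forecast of 2.05 Å for C9-N8 at the transition state came out 0.50 Å too long. On the breaking bond: the forecast of 1.95 Å for C9-C6 came out 0.03 Å too short, which counts as a hit.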